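The first reaction is `[H]/N=[C:10](\N)[N:8]=[C:11](N)[NH2:1]>>N[C:11]#[N:8].N=[C:10](N)[NH2:1]`, and the second reaction is `C[C:3](O)([OH:5])[CH:7](N)O>>N[CH2:7]O.C[C:3](O)=[O:5]`. Both are read below from the drawings outward, atom by atom, by the labels they carry.

The first reaction starts from `[H]/N=[C:10](\N)[N:8]=[C:11](N)[NH2:1]`, a single open-chain molecule of two carbons and five nitrogens, with no oxygen in it. Its two carbons are linked through one nitrogen, N8. C10 carries a doubly bonded nitrogen with one hydrogen on it, an amino group, and a single bond to N8. C11 carries two amino groups, one of them the labelled N1, and a double bond to N8. Counting round the drawing gives seven hydrogens, all of them on nitrogen: one on the doubly bonded nitrogen and two on each of the three amino groups.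

Four bonds change, and all four lie among C10, N8, C11 and N1. The amino nitrogen N1 moves from one carbon to the other: C11-N1 breaks and C10-N1 forms. C10-N8 breaks too, and the molecule parts in two at the bridging nitrogen. C11-N8 is drawn as a double bond in the reactant and as a triple bond in the product. No hydrogen is among the atoms whose bonds change: each hydrogen stays on the nitrogen that carried it at the start. The products are `N[C:11]#[N:8]`, in which C11 keeps its other amino group and N8 has become the end of a triple bond, and `N=[C:10](N)[NH2:1]`, in which C10 bears three nitrogens: the doubly bonded one, the amino group it began with, and N1. A carbon-nitrogen triple bond is there at the end that the reactant did not have. At the saddle point in the calculation, C10, N8, C11 and N1 form a ring of four atoms. Each barrier is counted from the minimum at the reactant end of the path; all stand at ωB97M-V/def2-TZVP on geometries from B3LYP-D3(BJ)/def2-SVP in the gas phase. Temperature 298.15 K; zero-point and thermal terms from a frequency calculation at B3LYP-D3(BJ)/def2-SVP. The first reaction's barrier in kcal/mol: electronic energy 82.3; with zero-point energy 80.6; enthalpy 80.4; free energy (harmonic, 1 atm) 81.1; free energy (low modes after Grimme, 1 M) 81.0.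

The second reaction starts from `C[C:3](O)([OH:5])[CH:7](N)O`, again a single open-chain molecule, of three carbons, three oxygens and one nitrogen. C3 carries a methyl group, two hydroxyl groups, one of them O5 with its hydrogen H5, and a single bond to C7. C7 carries one hydrogen, an amino group and a hydroxyl group. Of the nine hydrogens on the drawing, three sit on the methyl carbon, one on C7, two on the amino nitrogen and three on oxygen.

Four bonds change here as well, among C3, O5, H5 and C7. H5 moves from oxygen to carbon: H5-O5 breaks and C7-H5 forms. C7-C3 breaks, and the molecule parts in two between its two oxygen-bearing carbons. C3-O5 rises to a double bond. The methyl group and the other hydroxyl group remain on C3, and the amino and hydroxyl groups remain on C7. The products are `C[C:3](O)=[O:5]`, in which C3 bears the methyl group, a hydroxyl group and the doubly bonded O5, and `N[CH2:7]O`, in which C7 now bears two hydrogens, the former H5 among them, beside its amino and hydroxyl groups. A carboxylic acid group is there at the end that the reactant did not have. The computed saddle point has C7, H5, O5 and C3 in a ring of four atoms. From electronic energy to free energy, the second reaction's barrier in kcal/mol reads 82.7 (electronic energy), 77.4 (zero-point energy added), 77.6 (enthalpy), 76.8 (free energy, harmonic, 1 atm), 77.0 (free energy, low modes after Grimme, 1 M).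

Across the two drawings, in the second reaction a hydrogen is among the atoms whose bonds form or break, in the first reaction none is; both start from one molecule and end as more than one; the two are paired because their electronic barriers lie within 5.0 kcal/mol, their heavy atoms within three, they share no molecule and are not of one class. The outlines of the two reactions run parallel. Each reactant is an open chain without a charge, each product pair is two neutral molecules, and each ring of four holds two carbons. In each drawing one atom passes from one ring atom to another, a bond that joined the two fragments breaks, and a bond that stays ends with a raised order. In the first reaction that bond ends triple, and in the second reaction it ends double.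

The atoms themselves are another matter. The atom that passes across is a nitrogen in the first reaction, with two hydrogens of its own, and a lone hydrogen in the second reaction. The bond that joined the fragments is a carbon-nitrogen bond in the first reaction and a carbon-carbon bond in the second reaction. The receiving carbon takes on a nitrogen in the first reaction and a hydrogen in the second reaction. The first reactant holds carbon, nitrogen and hydrogen alone; the second reactant adds oxygen and a methyl group, and with them bonds from hydrogen to carbon and to oxygen.

Moving the standard state from 1 atm to 1 M leaves both free-energy barriers as they are: in each reaction one species goes in and one saddle point comes out. Apart from the standard state, the last step moves the first reaction's barrier by -0.1 and the second's by +0.2 kcal/mol: the low modes' treatment after Grimme.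

In electronic energy the two barriers lie within 1.0 kcal/mol of each other; in free energy (low modes after Grimme, 1 M) the first reaction's is the higher by 4.0 kcal/mol. Step by step, the first reaction's barrier less the second's changes by +3.6 with zero-point energy, by -0.4 on the way to enthalpy, by +1.5 on the way to free energy and by -0.3 kcal/mol in the last step: together +4.4 kcal/mol, from -0.4 kcal/mol in electronic energy to +4.0 kcal/mol in free energy (low modes after Grimme, 1 M); a plus raises the first reaction's barrier against the second's. The largest of the four parts is that of zero-point energy; in 81 of every 100 pairs of this kind (a hydrogen at the changing bonds in one reaction alone; both from one molecule to more than one) drawn as this one is, computed alike, in which one step leads at all, the same step leads. Zero-point energy shifts the second reaction's barrier by -5.3 and the first reaction's by -1.7 kcal/mol; 3.6 kcal/mol lies between the two steps, and the lower one is the second reaction's.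

In the second reaction as drawn, H5-O5 is the bond from hydrogen to oxygen in one of the two hydroxyl groups on C3, and it breaks. The first reaction has seven modes above 2,500 cm-1 in the reactant and seven at the saddle point; the second has nine and eight; in both the first count equals the number of bonds to hydrogen atoms; the second reaction has one such mode fewer at its saddle point and one bond to hydrogen that breaks, H5-O5; the first reaction has none fewer and none that breaks. Split between the bonds to hydrogen and everything else, the modes above 2,500 cm-1 move the first reaction's barrier by -0.2 and the second's by -5.6 kcal/mol: the second reaction's part is the lower by 5.4 kcal/mol; all other modes together move the first's by -1.5 and the second's by +0.3 kcal/mol. One drawing moves an amino group, the other a hydrogen: in this pair, as in 82 of 100 of its kind, the lower zero-point step is that of the reaction with a hydrogen among the atoms whose bonds form or break; here every pair of the kind is counted, whichever step leads, and only the two zero-point steps are compared. The modes above 2,500 cm-1 are the stretches of the bonds to hydrogen; in the second reaction the hydrogen whose bond breaks has no such stretch at the saddle point, and that stretch's zero-point energy comes off the barrier; of the 5.4 kcal/mol that the modes above 2,500 cm-1 put between the two zero-point steps, all other modes together take back 1.8 kcal/mol.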